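Start with what sits on the reacting atoms. The alkene `CC[C:4](C(=O)OC)=[CH2:2]` has two distinct ends: C4 carries the ethyl group and the ester group and has no hydrogen, while C2 is a bare methylene with two hydrogens. The partner is diazomethane, `[CH2:3]=[N+:5]=[N-:9]`. C3 is a methylene carbon joined to N5, N5 bears the formal plus charge, and N9 at the far end bears the formal minus charge. Every substituent in this reaction sits on the alkene.

Two ends meet two ends, and that makes a fork with two pairings. On the substituted carbon at carbon path, C3 bonds to C4 and N9 bonds to C2: `[CH2:3]=[N+:5]=[N-:9].CC[C:4](C(=O)OC)=[CH2:2]>>CC[C@:4]1(C(=O)OC)[CH2:3][N:5]=[N:9][CH2:2]1`. On the substituted carbon at nitrogen path, the pairing is crossed, with C3 bonding to C2 and N9 bonding to C4: `[CH2:3]=[N+:5]=[N-:9].CC[C:4](C(=O)OC)=[CH2:2]>>CC[C@:4]1(C(=O)OC)[N:9]=[N:5][CH2:3][CH2:2]1`. Two bonds form on each path, and nothing leaves, so both reactants end up whole in one five-membered ring. C3-N5 drops to a single bond and C4-C2 drops to a single bond on both paths. N5 and N9 stay joined and are drawn doubly bonded in both rings. The ring neighbours of C4 are C2 and C3 in `CC[C:4]1(C(=O)OC)[CH2:3][N:5]=[N:9][CH2:2]1`, and C2 and N9 in `CC[C@@]1(C(=O)OC)CCN=N1`. On both paths the reacting atoms form a ring of five atoms at the transition state, with the ester carbonyl group s-cis to the reacting C4-C2 double bond.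

From the structures alone, the forecaster reasoned that diazomethane would attack through its carbon end, C3. It judged that the ester group on C4 would polarise the double bond and leave C2 as the electron-poor site. The forecaster argued that these arguments pointed C3 towards C2 and N9 towards C4. It thought that C3 meeting C4 would be electronically mismatched. The forecaster expected that the carbon-carbon bond would be the shorter, more advanced one, and that forming it at C4 would cost more in repulsion. The forecaster expected that the substituted carbon at nitrogen path would have the lower barrier, and it also guessed the size of the gap.

Barriers are counted from the separated molecules; unless something else is named they are given in electronic energy, in the gas phase, at ωB97M-V/def2-TZVP//B3LYP-D3(BJ)/def2-SVP. The blind forecast that the substituted carbon at nitrogen path would have the lower barrier holds: the barrier in electronic energy above the separated molecules at ωB97M-V/def2-TZVP//B3LYP-D3(BJ)/def2-SVP in the gas phase on the substituted carbon at nitrogen path, 10.5 kcal/mol, is lower than that on the substituted carbon at carbon path, 14.2 kcal/mol. On the size of the gap, the blind forecast of 4.0 kcal/mol for the gap by which the substituted carbon at nitrogen path would lie below the other, both barriers taken in electronic energy above the separated molecules at ωB97M-V/def2-TZVP//B3LYP-D3(BJ)/def2-SVP in the gas phase, came out 0.3 kcal/mol too large, which counts as a hit.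

Now the transition states, path by path: how long is each new bond, and how far has it come? Bond orders are Wiberg bond orders in the IAO basis, at B3LYP-D3(BJ)/def2-SVP. The optimised structure on the one side of the fork has 2.27 Å for C3-C4 and 2.16 Å for N9-C2 at the transition state of the substituted carbon at carbon path. The forecaster's guess that the carbon-carbon bond would be the shorter one does not hold on this path. In bond order, C3-C4 has made 34% of its change in bond order, and N9-C2 has made 37% of its change in bond order. Read as a pair, at the transition state of the substituted carbon at carbon path, N9-C2 and C3-C4 are about equally far along.

Across the fork, the new bonds stand at 2.16 Å for C3-C2 and 2.47 Å for N9-C4 at the transition state of the substituted carbon at nitrogen path. For the bond orders there, C3-C2 has made 39% of its change in bond order, and N9-C4 has made 22% of its change in bond order. As for position along the path, the transition state is early in both paths.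

Back at the fork, the substituted carbon at nitrogen path is favoured over the substituted carbon at carbon path, of the paths computed. Put as a gap, the barrier in electronic energy above the separated molecules at ωB97M-V/def2-TZVP//B3LYP-D3(BJ)/def2-SVP in the gas phase of the substituted carbon at nitrogen path lies 3.7 kcal/mol below that of the substituted carbon at carbon path. One more look at the barriers: the barrier in electronic energy above the separated molecules at B3LYP-D3(BJ)/def2-SVP in the gas phase on the substituted carbon at carbon path, 10.8 kcal/mol, is higher than that on the substituted carbon at nitrogen path, 6.7 kcal/mol.

And past the saddle points, what do the two rings come to? The ring `CCC1(C(=O)OC)CN=NC1` comes with a reaction energy of -37.0 kcal/mol in electronic energy between the separate, relaxed molecules of the two sides at ωB97M-V/def2-TZVP//B3LYP-D3(BJ)/def2-SVP in the gas phase on the substituted carbon at carbon path. The ring `CC[C@@]1(C(=O)OC)CCN=N1` comes with a reaction energy of -38.0 kcal/mol in electronic energy between the separate, relaxed molecules of the two sides at ωB97M-V/def2-TZVP//B3LYP-D3(BJ)/def2-SVP in the gas phase on the substituted carbon at nitrogen path.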